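In `c1ccc([C:6]#[N+:5][CH2-:9])cc1.COC[C:4]#[N:7]>>COC[C:4]1=[N:7][CH2:9][N:5]=[C:6]1c1ccccc1` two bonds have to be made, C6-C4 and C9-N7, and no bond breaks as drawn. C4-N7 and C6-N5 are each drawn as a triple bond on the left and as a double bond in the product. The new ring has five atoms, and the phenyl group stays on it.

That drawing is the methoxymethyl member, with `COC[C:4]#[N:7]` as the nitrile partner. The oxazol-2-yl member keeps `[CH2-][N+]#Cc1ccccc1` and takes `[N:7]#[C:4]c1ncco1` as its partner, and it ends as `c1ccc([C:6]2=[N:5][CH2:9][N:7]=[C:4]2c2ncco2)cc1`. Only the group on C4 differs. C4 is an atom that gains a bond, and the group stands directly on it. One group is an open chain with an ether oxygen; the other is a ring of its own.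

What does this swap do to the barrier? Do the atoms around C4 carry the same charges at the transition state? Where does each reaction end?

Unless something else is named, an energy here is an electronic energy at ωB97M-V/def2-TZVP on geometries from B3LYP-D3(BJ)/def2-SVP in the gas phase, and a barrier is counted from the separated molecules. In the calculation, going from the oxazol-2-yl member to the methoxymethyl member raises the barrier in electronic energy above the separated molecules at ωB97M-V/def2-TZVP//B3LYP-D3(BJ)/def2-SVP in the gas phase by 1.6 kcal/mol, from 3.4 kcal/mol to 5.0 kcal/mol.

Now the two transition states. By bond order is meant the Wiberg bond order in the IAO basis, by charge the IAO charge, at B3LYP-D3(BJ)/def2-SVP. As for the position on the path, the transition state is early in both members. Start with what the two members share. The computed structures tell us that the two members are about the same in the mean share of their change in bond order that the two forming bonds have made, the charge on C9, the charge on C4 and the synchronicity, all at the transition state.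

The group stands on C4, and the atom it meets in the new bond C6-C4 is C6. What charge does C6 carry at that point? The charge on C6 at the transition state of the oxazol-2-yl member, 0.03 e, is more positive than that at the transition state of the methoxymethyl member, -0.02 e.

Then the other new bond, C9-N7. C9 is the methylene end of `[CH2-][N+]#Cc1ccccc1`, and N7 is the nitrile nitrogen of each partner. What charge does N7 carry? The charge on N7 at the transition state of the methoxymethyl member, -0.31 e, is more negative than that at the transition state of the oxazol-2-yl member, -0.27 e.

Now the far end of the step, with the ring closed. For the two products, the reaction energy in electronic energy between the separate, relaxed molecules of the two sides at ωB97M-V/def2-TZVP//B3LYP-D3(BJ)/def2-SVP in the gas phase for the oxazol-2-yl member, -67.6 kcal/mol, is lower than that for the methoxymethyl member, -66.2 kcal/mol.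

Does the charge on C6 at the transition state go along with the barrier in this pair?

In this pair the lower barrier in electronic energy above the separated molecules at ωB97M-V/def2-TZVP//B3LYP-D3(BJ)/def2-SVP in the gas phase goes with the more positive charge on C6 at the transition state.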